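Put yourself in the forecaster's chair for a moment. It could see the structures and the bonds that change, and it could see none of the calculation's numbers. Here is the step: `c1ccc(NC(=O)CC)cc1C(=O)NCc1cn(nn1)[C@@H]1[C@@H](O)[C@H](O)[C@@H:7]([C@H:3](O1)C)[O:9][C:4](=[O:1])C>>C[C:3]1=[CH:7][C@@H](O)[C@@H]([C@@H](n2cc(nn2)CNC(c2cccc(NC(=O)CC)c2)=O)O1)O.C[C:4](=[O:9])[OH:1]`

This is a loss of acetic acid from an acetate.

What can you read off the drawing? C7 carries the acetate group through O9, and O9 is bonded to C4, which carries O1 as its carbonyl oxygen. C3 is the ring neighbour of C7, and it bears H3 and a methyl group. O1-H3 forms, while C7-O9 and C3-H3 break. C3-C7 becomes a double bond, C4-O1 becomes a single bond and O9-C4 rises to a double bond.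

What did the forecaster make of this? It pictured O1 reaching over to take H3 from C3 with C7-O9 breaking in the same act. It reasoned that H3 and O9 lie on the same face of the ring. It thought the ring must twist to bring them closer to eclipsed, at some cost in energy. The forecaster expected C7-O9 to stretch ahead of the proton transfer and C7 to carry partial positive charge. It thought the two neighbours of C7 would disfavour that charge. It expected the ring oxygen on C3 to stabilise the new double bond. The forecaster concluded that these effects would largely offset each other, and that the net result would be a small increase over a simple secondary acetate. And the proton? The forecaster expected H3 to sit roughly evenly between C3 and O1. It expected the oxygen side to be marginally longer, since the proton should be incompletely delivered.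

Now to the numbers. Both geometries and energies were obtained with a neural network potential, OrbMol v2. The potential imitates ωB97M-V in def2-TZVPD. Electronic energies were corrected by a small network taught on related steps at the potential's target DFT level. Counting starts at the reactant-side minimum, in gas-phase electronic energy.

What is the barrier? The calculation arrives at a barrier of 51.5 kcal/mol. The blind forecast of 50.0 kcal/mol for the barrier lies 1.5 kcal/mol under the calculated value. Beside it stands an energy of reaction of 4.3 kcal/mol from one end of the path to the other, where the products lie together as one complex. One starting conformer stands behind the barrier.

Turn now to the bond at C7. The reactant has C7-O9 of length 1.44 Å at the reactant end, and the saddle point has C7-O9 at 2.10 Å in the transition state. The bond orders are Wiberg's, computed with GFN2-xTB. In that same picture you read C7-O9 with a bond order of 0.26 in the transition structure, beside C3-C7 with a bond order of 1.34. Within the acetate unit, the saddle point shows C4-O1 with a bond order of 1.42 and O9-C4 with a bond order of 1.45.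

What about H3? On the carbon side, the reactant has a C3-H3 separation of 1.10 Å at the path's reactant end. The saddle point carries C3-H3 with a bond order of 0.48 at the saddle, with C3-H3 at 1.28 Å in the transition state. The forecast of 1.30 Å for C3-H3 is 0.02 Å longer than the calculated value.

Look across to O1. The product acid has O1-H3 of length 0.98 Å at the product end of the path. The saddle point carries O1-H3 with a bond order of 0.31 at the saddle, with O1-H3 measuring 1.39 Å at the saddle point. The forecast of 1.32 Å for O1-H3 is 0.07 Å shorter than the calculated value. The electronic energies contain no zero-point energy, while a hydrogen moves in this step. Not drawn is a hydrogen bond at the transition state and at the end, from a hydroxyl hydrogen to O9.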